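Two methyl groups sit on one ring carbon of `CC1(C)[CH:4]=[CH:6][CH:5]=[CH:9]1`, a five-membered ring, and that carbon stands next to both C4 and C9, the end carbons of the diene. Double bonds C4-C6 and C5-C9 flank the single bond C6-C5, and each of these four carbons carries one hydrogen. The partner, `C[C:2](c1ccccc1)=[S:3]`, is a thiocarbonyl compound: its carbon C2 carries a methyl group and a phenyl group and no hydrogen, and its sulfur S3 is bonded to C2 alone, by a double bond. On the product side stands a single molecule, `CC1(C)[C@H:4]2[CH:6]=[CH:5][C@@H:9]1[S:3][C@@:2]2(C)c1ccccc1`.

The step drawn here, read from left to right, is a hetero-Diels-Alder reaction of a diene with a thiocarbonyl compound.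

Two bonds form between the partners, the new bonds C4-C2 and C9-S3. Three drawn double bonds are gone: C4-C6 drops to a single bond, C5-C9 drops to a single bond, and C2-S3 drops to a single bond. C6-C5 rises to a double bond. C4 and C9 are now saturated carbons, each bearing one hydrogen beside its three bonds to ring atoms. C2 is a saturated carbon as well, with four different substituents. S3 has two single bonds, to C2 and C9, and stands as a ring sulfide. The product is bicyclic: the atoms C4, C6, C5, C9, S3 and C2 form a new six-membered ring, and the carbon with the two methyl groups bridges C4 and C9. C4, C9 and C2 are drawn as stereocentres.

Each reaction energy is taken between the separate, relaxed molecules of the two sides; electronic energies in the gas phase are used throughout; both levels are run on one set of geometries, from B3LYP-D3(BJ)/def2-SVP. This step's reaction energy is -19.6 kcal/mol at M06-2X/def2-TZVP and -23.8 kcal/mol at ωB97M-V/def2-TZVP: the reaction energy shifts by -4.2 kcal/mol. Among the 160 steps counted for this class, the same change of level shifts the reaction energy by -2.8 kcal/mol in the median, by -4.3 kcal/mol to -1.4 kcal/mol in eight of ten; this step, one of those counted, lies inside that span. As to a further step of the class, the class's rule gives that step's reaction energy at ωB97M-V/def2-TZVP as the one at M06-2X/def2-TZVP less 2.8 kcal/mol, allowing 1.5 kcal/mol, that span's farthest reach from its median; the margin is on the shift between the two levels alone, not on how accurate either level is; the margin, 1.5 kcal/mol, is more than half of the median's 2.8 kcal/mol: the rule tells which way the reaction energy shifts rather than by how much. Applied to this step, the rule turns -19.6 kcal/mol into -22.4 kcal/mol (less 2.8 kcal/mol); the value computed at ωB97M-V/def2-TZVP is -23.8 kcal/mol; the difference, 1.4 kcal/mol, is inside the margin; without the median shift the two values lie 4.2 kcal/mol apart.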